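I start with the drawing and nothing else. The step is `CN(C)[C:4](=[CH2:5])[CH2:7][Se@:2](C)=[O:1]>>CN(C)[C:4]([CH2:5][O:1][Se:2]C)=[CH2:7]`.

I read the left side atom by atom. C4 carries the dimethylamino group. C4 is double-bonded to C5, a methylene end. C4 is also single-bonded to C7, a second methylene carbon. C7 holds Se2. Se2 carries a methyl group and is double-bonded to O1. So the dimethylamino group sits on the middle carbon of a three-carbon unit, and the selenium with its oxygen hangs from one end of that unit. C5, the other end, carries two hydrogens.

Now the right side. C4 still carries the dimethylamino group. O1 is now bonded to C5. O1 is also bonded to Se2, and Se2 keeps its methyl group. C7 is now a methylene end, double-bonded to C4.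

I list the changes. C5-O1 forms. C7-Se2 breaks. C4-C7 rises to a double bond. C5-C4 drops to a single bond. Se2-O1 drops to a single bond. The atoms O1, Se2, C7, C4 and C5 are linked in a chain, and C5-O1 joins its two ends. In the transition state these reacting atoms form a ring of five atoms.

As drawn, from left to right, this step is a [2,3]-sigmatropic rearrangement of an allylic sulfoxide or selenoxide (the Mislow-Evans type).

I want numbers on C5-O1 and C7-Se2, and I fix their terms. The charges are IAO charges and the bond orders are of Wiberg's kind, in the IAO basis. Energies are given in electronic energy at B3LYP-D3(BJ)/def2-SVP in the gas phase, unless something else is named, and a barrier is counted from the minimum at the reactant end of the path. The path runs in one stage.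

I pick my two bonds, C5-O1 and C7-Se2, and I look at them here. 26% into the stretch of the path in which the bonds change, the electronic energy at B3LYP-D3(BJ)/def2-SVP in the gas phase stands at 7.4 kcal/mol above the minimum at the reactant end of the path; C5-O1 is 2.41 Å long (bond order 0.14), C7-Se2 is 2.35 Å long (0.57).

Where does the transition state lie? The transition state comes at 52% of the stretch of the path in which the bonds change. The two forming and breaking bonds have made 44% of their change in bond order at the transition state, on average: by that measure (under 40% early, over 60% late) it is central; where it lies on the way, in per cent of the stretch, is another measure.

How high does it stand? The calculation finds a barrier in electronic energy above the minimum at the reactant end of the path at B3LYP-D3(BJ)/def2-SVP in the gas phase that comes to 10.7 kcal/mol. Right beside it stands a barrier in electronic energy above the minimum at the reactant end of the path at ωB97M-V/def2-TZVP//B3LYP-D3(BJ)/def2-SVP in the gas phase that comes to 19.3 kcal/mol.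

I note both and go on. The atoms to look at are again O1, C5, C7 and Se2. 74% into the stretch of the path in which the bonds change, the electronic energy at B3LYP-D3(BJ)/def2-SVP in the gas phase stands at 6.4 kcal/mol above the minimum at the reactant end of the path; C5-O1 is 1.78 Å long (bond order 0.65), C7-Se2 is 2.72 Å long (0.17).

The point at 74% of that stretch is not the path's end: its energy stands 27.7 kcal/mol above the minimum at the product end of the path. The whole step comes with a -21.3 kcal/mol reaction energy in electronic energy between the minima at the two ends of the path at B3LYP-D3(BJ)/def2-SVP in the gas phase.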